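The groups on and next to the reacting atoms can be read off the labelled reaction `O=C1CC[N+:7](=[CH2:2])[N-:5]1.COC(=O)[CH:4]=[CH2:8]>>COC(=O)[C@H:4]1[N:5]2C(=O)CC[N:7]2[CH2:2][CH2:8]1`. As drawn, from left to right, this step is a 1,3-dipolar cycloaddition of an azomethine imine to an alkene. The azomethine imine `[CH2:2]=[N+:7]1CCC(=O)[N-:5]1` is a five-membered ring of N5, N7, two methylene carbons and a carbonyl carbon. N7 carries the formal positive charge and a double bond to C2, a methylene carbon outside the ring; N5 carries the formal negative charge and stands between N7 and the carbonyl carbon. The alkene `[CH2:8]=[CH:4]C(=O)OC` is methyl acrylate: C8 is its terminal methylene carbon, and C4 bears one hydrogen and the methoxycarbonyl group. The product `COC(=O)[C@@H:4]1[CH2:8][CH2:2][N:7]2CCC(=O)[N:5]12` has no formal charges and consists of two five-membered rings that share N5 and N7. The new ring is made up of C4, N5, N7, C2 and C8. Two bonds form: C2-C8 joins the two methylene carbons, and N5-C4 joins N5 to the carbon bearing the methoxycarbonyl group. No drawn bond breaks outright: C2-N7 drops to a single bond, and C8-C4 drops to a single bond. In the product, C4 carries N5, C8, one hydrogen and the methoxycarbonyl group, and it is a stereocentre drawn with one configuration. The geometries come from B3LYP-D3(BJ)/def2-SVP and stay the same at both levels; reaction energies are differences between the separate, relaxed molecules of the two sides; electronic energies in the gas phase are used throughout. This step's reaction energy is -41.8 kcal/mol at B3LYP-D3(BJ)/def2-SVP and -43.9 kcal/mol at ωB97M-V/def2-TZVP: a shift of -2.1 kcal/mol. In this class, with 238 steps counted, the shift has a median of -1.9 kcal/mol, eight of ten from -2.9 kcal/mol to -0.7 kcal/mol; among those counted, this step lies inside that span. On a further step of the class, its reaction energy at B3LYP-D3(BJ)/def2-SVP less 1.9 kcal/mol stands for the one at ωB97M-V/def2-TZVP, allowing 1.2 kcal/mol (how far that span reaches from its median); the margin tells how well the one level can stand in for the other in this class, not how accurate either is. For this step the rule yields -41.8 kcal/mol less 1.9 kcal/mol, that is -43.7 kcal/mol, against -43.9 kcal/mol at ωB97M-V/def2-TZVP; the difference, 0.2 kcal/mol, is inside the margin.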